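`C[C@@H:2]1[S:5][CH:4]=[C:8]1c1ccncc1`

A: Take the four-membered ring of the reactant. C2 bears a methyl group and a hydrogen, and it is bonded to S5 and to C8. C8 carries a pyridyl group, joined through the ring carbon across from the nitrogen. C4 bears a hydrogen and links S5 to C8 through a drawn double bond.

B: So the methyl group stands on a carbon bonded to sulfur, and the pyridyl group on a carbon that is not. What is the step as drawn?

A: It runs `C[C@@H:2]1[S:5][CH:4]=[C:8]1c1ccncc1>>C/[CH:2]=[C:8](\c1ccncc1)[CH:4]=[S:5]`.

B: Reading across, S5-C2 breaks. S5-C4 rises to a double bond, C8-C2 rises to a double bond, and C4-C8 drops to a single bond.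

A: The step drawn here, read from left to right, is a four-electron ring opening of a 2H-thiete.

B: Where were the structures found?

A: The saddle point and the minima on both sides were optimised at B3LYP-D3(BJ)/def2-SVP in the gas phase, and every other level here is a single point on those geometries.

B: Then two questions stand open. How high is the barrier at each level, and what does each level give for the energy between the two ends?

A: One convention comes with the numbers: energies are given in electronic energy at B3LYP-D3(BJ)/def2-SVP in the gas phase and a barrier is counted from the reactant at its lowest located minimum, unless something else is named. Level after level on the same structures (the saddle point and the minima on both sides, from B3LYP-D3(BJ)/def2-SVP), the barrier in electronic energy above the reactant at its lowest located minimum in the gas phase reads 22.5 kcal/mol at B3LYP-D3(BJ)/def2-SVP, 22.8 kcal/mol at B3LYP/def2-SVP, 22.0 kcal/mol at B3LYP-D3(BJ)/6-31G(d), 27.2 kcal/mol at M06-2X/6-311+G(d,p), 27.6 kcal/mol at M06-2X/6-31G(d) and 26.9 kcal/mol at PBE0-D3(BJ)/def2-TZVP.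

B: Now the two ends of the step.

A: The step comes out with a -3.5 kcal/mol reaction energy in electronic energy between the reactant and the product, each at its lowest located minimum at B3LYP-D3(BJ)/def2-SVP in the gas phase. Beside it stand a -2.9 kcal/mol reaction energy in electronic energy between the reactant and the product, each at its lowest located minimum at B3LYP/def2-SVP//B3LYP-D3(BJ)/def2-SVP in the gas phase and a -4.1 kcal/mol reaction energy in electronic energy between the reactant and the product, each at its lowest located minimum at B3LYP-D3(BJ)/6-31G(d)//B3LYP-D3(BJ)/def2-SVP in the gas phase.

B: And the remaining levels?

A: They give a -1.2 kcal/mol reaction energy in electronic energy between the reactant and the product, each at its lowest located minimum at M06-2X/6-311+G(d,p)//B3LYP-D3(BJ)/def2-SVP in the gas phase and a -0.7 kcal/mol reaction energy in electronic energy between the reactant and the product, each at its lowest located minimum at M06-2X/6-31G(d)//B3LYP-D3(BJ)/def2-SVP in the gas phase. The last of the set brings a 2.2 kcal/mol reaction energy in electronic energy between the reactant and the product, each at its lowest located minimum at PBE0-D3(BJ)/def2-TZVP//B3LYP-D3(BJ)/def2-SVP in the gas phase.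

B: Take the shifts now, each set against the level of the geometry, in the order used for the barriers.

A: In electronic energy in the gas phase, the change from B3LYP-D3(BJ)/def2-SVP to B3LYP/def2-SVP//B3LYP-D3(BJ)/def2-SVP moves the barrier, counted from the reactant at its lowest located minimum, by 0.3 kcal/mol: the two values count as about the same.

B: The change of basis set next?

A: In electronic energy in the gas phase, the change from B3LYP-D3(BJ)/def2-SVP to B3LYP-D3(BJ)/6-31G(d)//B3LYP-D3(BJ)/def2-SVP moves the barrier, counted from the reactant at its lowest located minimum, by 0.5 kcal/mol: the two values count as about the same.

B: Now the three remaining levels, in turn.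

A: In electronic energy in the gas phase, the change from B3LYP-D3(BJ)/def2-SVP to M06-2X/6-311+G(d,p)//B3LYP-D3(BJ)/def2-SVP raises the barrier, counted from the reactant at its lowest located minimum, by 4.7 kcal/mol.

B: And its neighbour with the other basis set?

A: In electronic energy in the gas phase, the change from B3LYP-D3(BJ)/def2-SVP to M06-2X/6-31G(d)//B3LYP-D3(BJ)/def2-SVP raises the barrier, counted from the reactant at its lowest located minimum, by 5.1 kcal/mol.

B: The final level of the set?

A: In electronic energy in the gas phase, the change from B3LYP-D3(BJ)/def2-SVP to PBE0-D3(BJ)/def2-TZVP//B3LYP-D3(BJ)/def2-SVP raises the barrier, counted from the reactant at its lowest located minimum, by 4.4 kcal/mol.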